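For the step `CO[C:4]1=[CH:7][C@H:9]2[CH:6]=[C:5](C(F)(F)F)[C@@H:1]1[C:2](=O)[O:10]2>>O=[C:2]=[O:10].CO[c:4]1[cH:1][c:5](C(F)(F)F)[cH:6][cH:9][cH:7]1`, how far along its path does the saddle point lie, how does that go with the reaction energy, and does this step go with its class?

The bonds to break are C1-C2 and C9-O10, and the drawing marks no new bond between atoms that start apart. The reactant `CO[C:4]1=[CH:7][C@H:9]2[CH:6]=[C:5](C(F)(F)F)[C@@H:1]1[C:2](=O)[O:10]2` is a bicycle with C1 and C9 as its bridgeheads, and the products are carbon dioxide, `O=C=O`, and the substituted benzene `COc1cccc(C(F)(F)F)c1`. The step drawn here, read from left to right, is a retro-Diels-Alder loss of carbon dioxide from the bicyclic adduct of a 2-pyrone and an alkyne.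

Three bridges join C1 and C9. One runs through C4 and C7 and holds the double bond C4-C7. A second runs through C5 and C6 and holds the double bond C5-C6. The third runs through C2 and O10 and is a cyclic ester link, with C2 as its carbonyl carbon and O10 as its ring oxygen. Any two of these bridges, with the two bridgeheads, close a six-membered ring, and the reactant has three such rings. C1-C2 is therefore a carbon-carbon single bond from a bridgehead to the carbonyl carbon, and C9-O10 a carbon-oxygen single bond from the other bridgehead to the ester oxygen.

C1 bears one hydrogen, and its other neighbours are C2, C4 and C5. C4 carries the methoxy group and C5 the trifluoromethyl group, and each of these two carbons is bonded directly to C1. C9 also bears one hydrogen, and its other neighbours are O10, C6 and C7. C6 and C7 each carry a hydrogen and no other substituent.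

Once C1-C2 and C9-O10 are broken, C2 and O10 leave with the carbonyl oxygen, and O10-C2 rises to a double bond. The six remaining ring carbons, in the order C1, C4, C7, C9, C6, C5, make up the benzene ring of the product. C1 keeps its hydrogen and stands between the carbons that bear the methoxy and trifluoromethyl groups, which are meta to each other. C1 and C9 are drawn as stereocentres in the reactant, and the product has none.

How far a bond has come means the share that it has made of its change in Wiberg bond order between the path's two ends; energies are electronic, at B3LYP-D3(BJ)/def2-SVP, in the gas phase, counted from the minimum at the reactant end of the path. The barrier comes to 11.4 kcal/mol, the reaction energy to -55.5 kcal/mol. At the saddle point C1-C2 measures 1.69 Å (bond order 0.71) and C9-O10 measures 1.92 Å (bond order 0.45). At the saddle point the two breaking bonds have come 35% of their way on the mean; its class, 372 steps computed alike, has a median of 39%, with eight of ten from 36% to 41%: this step lies at the lower edge of that span, within a point of its end. These steps split at their median reaction energy, -53.4 kcal/mol: the more downhill half has its saddle points at a median of 39%, the other half at 39%: within a point of each other: in this class the two halves do not part; this step is of the more downhill half. Three classes computed alike, in the order of their median reaction energies, each with that median and with the median of how far the bonds have come at its saddle points: this step's own class, 372 steps: -53.4 kcal/mol, 39%; 30 steps of the kind a gas-phase four-centre addition of a single alcohol molecule across the carbonyl group of a ketene: -10.6 kcal/mol, 49%; 147 steps of the kind a Nazarov cyclisation: -5.0 kcal/mol, 41%. Of every 100 steps of this step's class 0 have the bond in C1-C2's place further along at the saddle point, 83 the one in C9-O10's place, and in 17 the two are level or no call can be made; in this step C9-O10 is the further along. A next step of this step's class has 3 points to allow for around the class's median: eight of ten or more of its steps keep within that.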